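Let us write the step on the board: `C(C)(C)(C)[C@H]1CC[C@H](CC1)NC(=O)c1[c:7]([Cl:9])cnn1C.C[S-:6]>>[c:7]1(cnn(c1C(=O)N[C@H]1CC[C@H](CC1)C(C)(C)C)C)[S:6]C.[Cl-:9]`.

The forecaster reasoned that C7 would be a poor acceptor of negative charge. To the forecaster this carbon was the most electron-rich position of the pyrazole. The only real help was thought to come from the neighbouring carboxamide, which could take up some charge through its carbonyl. The forecaster assumed a modest inductive pull from the ring nitrogens and the chlorine as well.

In kind, the step is an attack by an anionic nucleophile at a halogen-bearing aromatic carbon. We read the drawing together. In the reactants S6 carries the negative charge of the methanethiolate and C7 carries Cl9. In the products S6 is bonded to C7 and Cl9 stands alone as chloride. So C7-S6 forms and C7-Cl9 breaks.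

The forecaster argued that the ring lacked a strong acceptor. In the gas phase the localised thiolate should find a weak contact to the amide hydrogen, and that contact should stabilise the partners strongly at the beginning. The forecaster reasoned that part of this stabilisation would be lost at the saddle point, where the charge would spread over sulfur, ring and chlorine. The forecaster concluded that the poor ring and the stabilised partners together would decide the barrier.

For the lengths, the forecaster judged sulfur a good nucleophile and chloride a good leaving group. It reasoned that the poor ring would make the transition state fairly central. The forecaster pictured S6 and Cl9 both partly bonded to C7 there. The bond to Cl9 should be stretched, and the bond to S6 should be somewhat longer than in a finished aryl sulfide.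

We turn to the calculation. The neural network potential OrbMol v2 yielded both geometries and energies. Gas-phase free energy (1 atm, 298 K, Grimme's treatment of low modes) is meant, measured from the complex of the two partners.

Now for the height of the climb. We arrive at a barrier that comes to 31.0 kcal/mol. The blind guess of 31.0 kcal/mol for the barrier proved right to the printed digit. Across the whole step we have a -33.0 kcal/mol reaction energy between the two end minima, where the products remain together as one complex. One conformer and arrangement of the partners was followed, and a lower one may exist.

Next we take the sulfur side. In the product we find a C7-S6 length of 1.75 Å at the end of the path. The saddle point has C7-S6 of length 2.24 Å in the transition structure. The forecast of 2.13 Å for C7-S6 proved 0.11 Å too short.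

Before the chlorine, one word on bonding at the transition state. GFN2-xTB supplied charges and Wiberg bond orders. There we see a bond order of 0.45 for C7-S6 at the saddle point beside a bond order of 0.80 for C7-Cl9.

The chlorine side remains on the board. The reactant shows a C7-Cl9 distance of 1.72 Å at the reactant end of the path. The optimised saddle point shows a C7-Cl9 length of 1.89 Å at the transition state. The guess of 2.17 Å for C7-Cl9 turned out 0.28 Å too long. The potential approximates ωB97M-V/def2-TZVPD. The energy of the saddle point was lowered by three tenths of a kcal/mol, to match DFT on steps of this kind.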